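Start with the two partners as drawn, and leave the numbers aside for now. The diazo compound `CC[C:8](C)=[N+:7]=[N-:3]` has its carbon terminus, C8, carrying an ethyl and a methyl group. C8 is doubly bonded to N7, and N7 is doubly bonded to the terminal N3, which carries no other group. The alkene `[CH2:1]=[CH:6]OC(C)=O` has an acetoxy group on C6, attached through its oxygen, and C1 is a plain methylene end.

What can happen when you bring them together? Two bonds form, each from one end of the diazo unit to one alkene carbon, and a five-membered ring closes. You have two ways of connecting these atoms. In one, C8-C1 forms and N3-C6 forms: `CC[C:8](C)=[N+:7]=[N-:3].CC(=O)O[CH:6]=[CH2:1]>>CC[C@@:8]1(C)[N:7]=[N:3][C@H:6](OC(C)=O)[CH2:1]1`. In the other, C8-C6 forms and N3-C1 forms: `CC[C:8](C)=[N+:7]=[N-:3].CC(=O)O[CH:6]=[CH2:1]>>CC[C@@:8]1(C)[N:7]=[N:3][CH2:1][C@H:6]1OC(C)=O`. Either way, the alkene bond between C1 and C6 drops to a single bond, and C8-N7 drops to a single bond.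

Each connection comes in two versions. Paths 2 and 1 join C8 to C1, which puts the acetoxy carbon next to nitrogen. Path 2 ends in `CC[C@:8]1(C)[CH2:1][C@@H:6](OC(C)=O)[N:3]=[N:7]1` and path 1 in `CC[C@:8]1(C)[CH2:1][C@H:6](OC(C)=O)[N:3]=[N:7]1`, and you can see that they differ in the configuration at C6. Paths 4 and 3 join C8 to C6, which puts the acetoxy carbon next to the quaternary carbon. Path 4 ends in `CC[C@@:8]1(C)[N:7]=[N:3][CH2:1][C@H:6]1OC(C)=O` and path 3 in `CC[C@@:8]1(C)[N:7]=[N:3][CH2:1][C@@H:6]1OC(C)=O`, and again the configuration at C6 is what differs.

So what would a forecast from the drawing alone look like? One would expect the choice of connection to decide most. The forecaster reasoned that C8 would become quaternary and would seek the terminal C1. It reasoned that the carbon terminus would be the nucleophilic end. It reasoned, mistakenly, that attack of C8 on C1 would leave a partial positive charge on C6 and that the adjacent ester oxygen would stabilize it; attack by a nucleophile would instead push negative charge onto C6. On the forecaster's reasoning, paths 1 and 2 should then form the low-barrier pair, and paths 3 and 4 should lie above them. The forecaster judged that the acetoxy group would sit away from the ethyl group. The forecaster expected that path 1 would lie below path 2 and that path 3 would lie below path 4.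

Energies are given in electronic energy at ωB97M-V/def2-TZVP//B3LYP-D3(BJ)/def2-SVP in the gas phase, unless something else is named, and a barrier is counted from the separated molecules. The blind forecast that the barriers would rise in the order path 1, path 2, path 3 and path 4 does not hold: in rising order of the barrier in electronic energy above the separated molecules at ωB97M-V/def2-TZVP//B3LYP-D3(BJ)/def2-SVP in the gas phase: path 1, 11.2 kcal/mol, and path 3, 11.2 kcal/mol, and path 4, 11.3 kcal/mol, about the same; path 2, 13.1 kcal/mol.

Now put path 1 beside path 3: the barrier in electronic energy above the separated molecules at ωB97M-V/def2-TZVP//B3LYP-D3(BJ)/def2-SVP in the gas phase of path 1 and that of path 3 lie 0.0 kcal/mol apart, which counts as about the same. For this pair, path 1 and path 3 lie too close to name a winner. Path 4 comes next: the barrier in electronic energy above the separated molecules at ωB97M-V/def2-TZVP//B3LYP-D3(BJ)/def2-SVP in the gas phase of path 4 and that of path 1 lie 0.1 kcal/mol apart, which counts as about the same. And path 2? The barrier in electronic energy above the separated molecules at ωB97M-V/def2-TZVP//B3LYP-D3(BJ)/def2-SVP in the gas phase of path 1 lies 1.9 kcal/mol below that of path 2. Across all four paths the calculation gives a range of 1.9 kcal/mol between the lowest and the highest value of the barrier in electronic energy above the separated molecules at ωB97M-V/def2-TZVP//B3LYP-D3(BJ)/def2-SVP in the gas phase in the series.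

What do the four transition states look like? The bond orders are of Wiberg's kind, in the IAO basis, at B3LYP-D3(BJ)/def2-SVP. Take path 2, where C8 meets C1 and N3 meets C6. The optimised structure shows 2.23 Å for C8-C1 and 2.30 Å for N3-C6 at the transition state of path 2. There, C8-C1 has covered 36% of the way to its product bond order, and N3-C6 has covered 29% of the way to its product bond order.

Path 1 makes the same two bonds, and its saddle point has 2.22 Å for C8-C1 and 2.31 Å for N3-C6 at the transition state of path 1. Here C8-C1 has covered 35% of the way to its product bond order, and N3-C6 has covered 29% of the way to its product bond order.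

Turn to the other connection. Path 4 has 2.25 Å for C8-C6 and 2.24 Å for N3-C1 at the transition state of path 4. In this structure C8-C6 has covered 35% of the way to its product bond order, and N3-C1 has covered 32% of the way to its product bond order.

Path 3 shows 2.25 Å for C8-C6 and 2.24 Å for N3-C1 at the transition state of path 3. On this path C8-C6 has covered 36% of the way to its product bond order, and N3-C1 has covered 32% of the way to its product bond order.

Where do these structures stand between the partners and the ring? The transition state is early in all four paths.

Beyond the saddle points lie the four rings. In rising order of the reaction energy in electronic energy between the separate, relaxed molecules of the two sides at ωB97M-V/def2-TZVP//B3LYP-D3(BJ)/def2-SVP in the gas phase: path 2, -44.3 kcal/mol, and path 3, -44.1 kcal/mol, and path 1, -43.7 kcal/mol, and path 4, -43.3 kcal/mol, about the same.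

One more set of barrier figures remains for you to read. Path 2 comes to a 9.0 kcal/mol barrier in electronic energy above the separated molecules at B3LYP-D3(BJ)/def2-SVP in the gas phase on path 2. Path 1 comes to a 7.6 kcal/mol barrier in electronic energy above the separated molecules at B3LYP-D3(BJ)/def2-SVP in the gas phase on path 1. Path 4 comes to a 7.6 kcal/mol barrier in electronic energy above the separated molecules at B3LYP-D3(BJ)/def2-SVP in the gas phase on path 4. Path 3 comes to a 7.6 kcal/mol barrier in electronic energy above the separated molecules at B3LYP-D3(BJ)/def2-SVP in the gas phase on path 3.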